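Two transition states, one set of bonds: what separates the chair from the boat in this rearrangement?

Start with the molecule you are handed, `CS[c:12]1[cH:6][cH:2][c:5]([O:3][CH2:11][CH:8]=[CH2:13])[cH:1][cH:4]1`. It is a benzene ring with a methylthio group on C12 and, opposite it on C5, an oxygen, O3, that carries an allyl group made of C11, C8 and C13. C2 is a ring carbon next to C5.

What has to happen? Read it off the reaction, `CS[c:12]1[cH:6][cH:2][c:5]([O:3][CH2:11][CH:8]=[CH2:13])[cH:1][cH:4]1>>CS[C:12]1=[CH:6][C@H:2]([CH2:13][CH:8]=[CH2:11])[C:5](=[O:3])[CH:1]=[CH:4]1`. The new bond C2-C13 forms, joining the terminal carbon of the allyl group to the ring, and O3-C11 breaks. In the same step, C5-O3 rises to a double bond, C11-C8 rises to a double bond and C8-C13 drops to a single bond. In the ring, C2-C5 and C2-C6 each drop to a single bond, and C6-C12 rises to a double bond. The six atoms C2, C5, O3, C11, C8 and C13 form the ring of the transition state, and C6-C12 lies outside it.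

Where, then, is the fork? Both paths form C2-C13 and both break O3-C11. They part by name: on one path the six-membered ring of the transition state is a chair, on the other a boat. The chair path leads to `[CH2:11]=[CH:8][CH2:13][C@H:2]1[CH:6]=[C:12](SC)[CH:4]=[CH:1][C:5]1=[O:3]` and the boat path to `[CH2:11]=[CH:8][CH2:13][C@@H:2]1[CH:6]=[C:12](SC)C=C[C:5]1=[O:3]`, two drawings that differ only in the configuration at C2.

Before you follow any bond, one convention: charges are IAO charges and bond orders are Wiberg bond orders in the IAO basis, at B3LYP-D3(BJ)/def2-SVP. Now you can put the open questions. How high is each barrier? Do the two products differ in energy? And how far has each of the two bonds moved when the transition state is reached?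

Follow each path up to its saddle point. Where along the path does it stand? The transition state is central in both paths.

Now the heights. Energies are given in electronic energy at ωB97M-V/def2-TZVP//B3LYP-D3(BJ)/def2-SVP in the gas phase, unless something else is named, and a barrier is counted from the reactant at its lowest located minimum. Set side by side, from the chair path to the boat path the barrier in electronic energy above the reactant at its lowest located minimum at ωB97M-V/def2-TZVP//B3LYP-D3(BJ)/def2-SVP in the gas phase goes up by 4.9 kcal/mol, from 39.5 kcal/mol to 44.4 kcal/mol. For the fork you began with, the chair path is favoured over the boat path, of the paths computed.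

What of the products? The reaction energy in electronic energy between the separate, relaxed molecules of the two sides at ωB97M-V/def2-TZVP//B3LYP-D3(BJ)/def2-SVP in the gas phase on the chair path, 8.8 kcal/mol, and that on the boat path, 9.2 kcal/mol, are about the same.

Now look inside the two transition states. The two paths are about the same in the mean share of their change in bond order that the two forming and breaking bonds have made, the charge on C2, the charge on O3, the charge on C11 and the charge on C13, all at the transition state. Where do they part, then? How evenly do the forming and the breaking bond move on each path? The synchronicity at the chair transition state, 0.70, is larger than that at the boat transition state, 0.62.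

Take the bonds one at a time. On the chair path, which has moved further, C2-C13 or O3-C11? At the chair transition state, C2-C13 is less advanced than O3-C11. And on the boat path? O3-C11 is further along than C2-C13 at the boat transition state.

Finally, look at the barriers once more, from the method that produced the geometries. The barrier in electronic energy above the reactant at its lowest located minimum at B3LYP-D3(BJ)/def2-SVP in the gas phase on the chair path, 33.3 kcal/mol, is lower than that on the boat path, 36.8 kcal/mol.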